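Look first at what sits on the reacting atoms in `CC(C)[C@H:3](C)/[CH:9]=[CH:7]\[CH:1]=[CH2:8]`. C3 is a saturated carbon with four partners: a methyl group, an isopropyl group, the hydrogen H3 and C9. From C9 the chain runs on. C9 is double-bonded to C7, C7 is joined to C1, and C1 is double-bonded to the methylene end C8. You have a diene, then, and across its C9-C7 double bond C3 and C1 stand on the same side.

What has to change? Read the step from left to right: `CC(C)[C@H:3](C)/[CH:9]=[CH:7]\[CH:1]=[CH2:8]>>CC(C)/[C:3](C)=[CH:9]/[CH:7]=[CH:1]\[CH3:8]`. H3-C3 breaks and H3-C8 forms, and the hydrogen H3 moves from C3 to C8. Along the chain, C3-C9 rises to a double bond, C9-C7 drops to a single bond, C7-C1 rises to a double bond and C1-C8 drops to a single bond.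

Where, then, is the fork? Both paths start from the same reactant and change the same bonds, and you tell them apart by their products. The EZ-alkenes path ends in `[CH3:8]/[CH:1]=[CH:7]\[CH:9]=[C:3](/C)C(C)C`, and the ZZ-alkenes path ends in `[CH3:8]/[CH:1]=[CH:7]\[CH:9]=[C:3](\C)C(C)C`. Compare the C3-C9 double bond in the two. In the EZ-alkenes product the isopropyl group stands opposite C7 and the methyl group stands on the side of C7. In the ZZ-alkenes product these two groups have traded places.

What would you expect from the structures alone? The forecaster pictured a cyclic arrangement of C3, C9, C7, C1, C8 and H3. The forecaster reasoned that one group on C3 would have to sit inside that arrangement and the other outside. It thought that the EZ-alkenes path would carry the methyl group inside, and it thought that the ZZ-alkenes path would carry the isopropyl group inside. The inside place should be cramped, and an isopropyl group should suffer there more than a methyl group. The forecaster expected that the EZ-alkenes path would have the lower barrier.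

Energies are given in electronic energy at ωB97M-V/def2-TZVP//B3LYP-D3(BJ)/def2-SVP in the gas phase, unless something else is named, and a barrier is counted from the reactant at its lowest located minimum. The blind forecast that the EZ-alkenes path would have the lower barrier does not hold: the barrier in electronic energy above the reactant at its lowest located minimum at ωB97M-V/def2-TZVP//B3LYP-D3(BJ)/def2-SVP in the gas phase on the EZ-alkenes path, 39.9 kcal/mol, and that on the ZZ-alkenes path, 40.5 kcal/mol, are about the same.

What do the two saddle points look like? Take the EZ-alkenes path first and watch H3 between its two carbons. Bond orders are Wiberg bond orders in the IAO basis, at B3LYP-D3(BJ)/def2-SVP. H3-C8 at the EZ-alkenes transition state, 1.44 Å, and H3-C3, 1.44 Å, are about the same, and at the EZ-alkenes transition state, H3-C3 and H3-C8 are about equally far along.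

Turn to the ZZ-alkenes path and ask the same of H3. H3-C8 at the ZZ-alkenes transition state, 1.43 Å, and H3-C3, 1.45 Å, are about the same, and H3-C3 and H3-C8 are about equally far along at the ZZ-alkenes transition state.

Where does each saddle point lie between reactant and product? The transition state is central in both paths. Now lay the two structures side by side. The two paths are about the same in the H3-C8 distance, the H3-C3 distance, the mean share of their change in bond order that the two forming and breaking bonds have made and the synchronicity, all at the transition state.

How far apart are the two barriers? The barrier in electronic energy above the reactant at its lowest located minimum at ωB97M-V/def2-TZVP//B3LYP-D3(BJ)/def2-SVP in the gas phase of the ZZ-alkenes path and that of the EZ-alkenes path lie 0.6 kcal/mol apart, which counts as about the same, and the EZ-alkenes path and the ZZ-alkenes path lie too close to name a winner.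

What about the two products, each measured against the reactant? The reaction energy in electronic energy between the separate, relaxed molecules of the two sides at ωB97M-V/def2-TZVP//B3LYP-D3(BJ)/def2-SVP in the gas phase on the EZ-alkenes path, -3.0 kcal/mol, and that on the ZZ-alkenes path, -2.7 kcal/mol, are about the same.

Finally, go back to the barriers with the method behind the geometries. The barrier in electronic energy above the reactant at its lowest located minimum at B3LYP-D3(BJ)/def2-SVP in the gas phase on the EZ-alkenes path, 36.2 kcal/mol, and that on the ZZ-alkenes path, 36.7 kcal/mol, are about the same.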